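In `C[S@@:7](=[O:9])[C:4]1([CH3:1])CCCCCC1>>C[S:7][OH:9].C1CCC[C:4](=[CH2:1])CC1`, the sulfur S7 of the reactant bears three groups as drawn: a methyl group, the oxygen O9 through a double bond, and the ring carbon C4. S7 is drawn with a defined configuration. C4 is a quaternary centre in a saturated ring of seven carbons: besides S7 it carries the methyl carbon C1 and two ring methylene groups. C1 bears three hydrogens, and H1 is the one among them that moves. The reacting atoms run as a chain from O9 through S7, C4 and C1 to H1. As drawn, from left to right, this step is a sulfoxide syn elimination. Between the two sides of the drawing, H1-C1 and C4-S7 break and H1-O9 forms. The sulfur end becomes methanesulfenic acid, `C[S:7][OH:9]`, in which S7 and O9 are joined by a single bond. The ring becomes methylenecycloheptane, `[CH2:1]=[C:4]1CCCCCC1`, in which C4 bears C1 as a methylene end through a new double bond. Gas phase, electronic energies, barriers from the reactant at its lowest located minimum; the geometries come from B3LYP-D3(BJ)/def2-SVP. At B3LYP-D3(BJ)/def2-SVP this step's barrier is 22.2 kcal/mol, at B3LYP-D3(BJ)/def2-TZVP 29.1 kcal/mol: a move by +6.9 kcal/mol. The median move among 121 steps of its class computed alike is +6.1 kcal/mol; the middle eight tenths reach from +5.0 kcal/mol to +7.2 kcal/mol: this step lies inside that span. Take what B3LYP-D3(BJ)/def2-SVP gives for the barrier of a next step computed alike, add the class's median, and the result estimates the B3LYP-D3(BJ)/def2-TZVP barrier within an allowance of 1.1 kcal/mol: eight of ten or more of the counted steps lay inside. Two distances for this step: 6.9 kcal/mol between its barriers at B3LYP-D3(BJ)/def2-SVP and at B3LYP-D3(BJ)/def2-TZVP as they stand, 0.8 kcal/mol once the median is added (28.3 kcal/mol): the latter is within the allowance. This step is not among the 121 steps counted.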